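`C[N+:9](=[CH2:6])[C-:7](C(F)(F)F)[C:2](C1CCC1)=[O:8]`

Which bond do you have to make here, and which do you have to take apart? Keep your eye on C6-O8, the one new bond, as you read the reaction: `C[N+:9](=[CH2:6])[C-:7](C(F)(F)F)[C:2](C1CCC1)=[O:8]>>C[N:9]1[CH2:6][O:8][C:2](C2CCC2)=[C:7]1C(F)(F)F`. The step drawn here, read from left to right, is a ring closure of an acyl azomethine ylide to a 4-oxazoline.

What do you have on the left? One molecule, `[CH2:6]=[N+:9](C)[C-:7]([C:2](=[O:8])C1CCC1)C(F)(F)F`, with a formal positive charge on N9 and a formal negative charge on C7. N9 is double-bonded to the methylene carbon C6, and C2 is double-bonded to O8. Read along the reacting atoms and you pass C6, N9, C7, C2 and O8, a chain of five atoms whose two ends, C6 and O8, are unbonded on this side.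

And on the right? Again one molecule, `C[N:9]1[CH2:6][O:8][C:2](C2CCC2)=[C:7]1C(F)(F)F`. It has a five-membered ring and carries no formal charges. How does that ring arise? Bonding C6 to O8 joins the two ends of the chain, so a ring closes.

Which bonds are gone? None of these atoms parts from a partner; what you lose are double bonds. N9-C6 drops to a single bond, C2-O8 drops to a single bond, and C7-C2 rises to a double bond.

What sits at the reacting atoms? C6 carries two hydrogens, N9 a methyl group, C7 a trifluoromethyl group, and C2 a cyclobutyl group.

Everything here is at B3LYP-D3(BJ)/def2-SVP in the gas phase, the geometries and harmonic frequencies too; each reaction energy is the difference between the reactant and the product, each at its lowest located minimum: what the product side has, less what the reactant side has; the class is one in which one molecule becomes another; free energies are for ideal gases at 298.15 K, each species at 1 atm; the entropy term of a correction is minus that temperature times the change of entropy, so a loss of entropy gives it a plus sign. The electronic reaction energy of this step, -10.6 kcal/mol, becomes -9.5 kcal/mol in free energy: the correction amounts to +1.1 kcal/mol. By itself the entropy term is +0.1 kcal/mol: no molecule is gained or lost, so almost none of the free motion becomes vibration, or vibration free motion; zero-point energy and thermal enthalpy make up the other +1.0 kcal/mol of the correction. Across all classes, over 17,607 computed steps in which one molecule becomes another (none larger than 26 non-hydrogen atoms), +0.1 kcal/mol is the median correction, and from -1.6 kcal/mol to +3.1 kcal/mol lie four in five; for a step whose class is not counted, that gives the rule by the count of molecules: the electronic reaction energy as it stands, margin 3.0 kcal/mol. +1.3 kcal/mol is the median correction of 55 counted steps of this one class; four in five of them lie from +0.8 kcal/mol to +1.8 kcal/mol; this step lies inside that range. To estimate the reaction energy in free energy of a further step of this class, add 1.3 kcal/mol to its electronic reaction energy and allow a margin of 0.5 kcal/mol, and at least four in five of the counted corrections lie that near the median; the two margins come from how far the corrections scatter; the error of the level itself is in neither. Worked on this step, the rule by the count of molecules keeps -10.6 kcal/mol; the calculation has -9.5 kcal/mol; the two lie 1.1 kcal/mol apart, inside the count's margin of 3.0 kcal/mol. With the class's median instead, -10.6 kcal/mol plus 1.3 kcal/mol makes -9.3 kcal/mol, 0.2 kcal/mol away from the computed -9.5 kcal/mol, inside the class's margin of 0.5 kcal/mol; of the two the class's rule lands nearer.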